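`CCC(=O)c1cccc([C:5]#[N+:7][S-:8])c1.[CH:3]#[CH:4]`

As drawn, both reactions start from an aryl ring with a nitrile sulfide on it: C5 sits on the ring, bonded to N7, and N7 carries S8. Acetylene, with its carbons C3 and C4, is the partner in both. C5-C3 forms and S8-C4 forms in the same step. The new ring has five atoms, with nitrogen and sulfur next to each other, and it stays attached to the aryl ring.

One member, `CCC(=O)c1cccc([C:5]#[N+:7][S-:8])c1`, carries a propanoyl group. The other, `COCc1cccc([C:5]#[N+:7][S-:8])c1`, carries a methoxymethyl group. Either group sits meta on the aryl ring, on no atom that gains a bond and next to none, with the ring between it and C5.

The forecaster reasoned that a meta group would act on the dipole only weakly, through the sigma framework and a slight disturbance of the ring. The forecaster judged the propanoyl ketone to be withdrawing and the methoxymethyl group to be close to neutral. The forecaster reasoned that withdrawal would lower both frontier orbitals of the dipole. With an unactivated alkyne neither frontier pairing should dominate, and the two shifts should partly cancel. The forecaster concluded that the two barriers would come out about the same.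

Unless something else is named, an energy here is an electronic energy at ωB97M-V/def2-TZVP on geometries from B3LYP-D3(BJ)/def2-SVP in the gas phase, and a barrier is counted from the separated molecules. The blind forecast that the two barriers would come out about the same does not hold: the barrier in electronic energy above the separated molecules at ωB97M-V/def2-TZVP//B3LYP-D3(BJ)/def2-SVP in the gas phase for the propanoyl member, 11.4 kcal/mol, is higher than that for the methoxymethyl member, 10.2 kcal/mol. On the size of the gap, the blind forecast of 0.3 kcal/mol for the gap between the two barriers in electronic energy above the separated molecules at ωB97M-V/def2-TZVP//B3LYP-D3(BJ)/def2-SVP in the gas phase came out 0.9 kcal/mol too small. In the calculation, the barrier in electronic energy above the separated molecules at ωB97M-V/def2-TZVP//B3LYP-D3(BJ)/def2-SVP in the gas phase of the propanoyl member lies 1.2 kcal/mol above that of the methoxymethyl member.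

Now the transition states. The group hangs on the ring that carries C5. The bond to ask about next is C5-C3, and then S8-C4 at the other end of the dipole. The bond orders are of Wiberg's kind, in the IAO basis, at B3LYP-D3(BJ)/def2-SVP. The two members are about the same in the C5-C3 distance, the S8-C4 distance, the mean share of their change in bond order that the two forming bonds have made and the synchronicity, all at the transition state. Within the propanoyl member, C5-C3 and S8-C4 are about equally far along at the transition state of the propanoyl member. Within the methoxymethyl member, C5-C3 and S8-C4 are about equally far along at the transition state of the methoxymethyl member. As for the place on the path, the transition state is early in both members.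

At the product end of the step, the reaction energy in electronic energy between the separate, relaxed molecules of the two sides at ωB97M-V/def2-TZVP//B3LYP-D3(BJ)/def2-SVP in the gas phase for the propanoyl member, -89.6 kcal/mol, is lower than that for the methoxymethyl member, -88.4 kcal/mol.

For the method behind the geometries, the barrier in electronic energy above the separated molecules at B3LYP-D3(BJ)/def2-SVP in the gas phase for the methoxymethyl member, 6.3 kcal/mol, is lower than that for the propanoyl member, 7.6 kcal/mol.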